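`NC(=O)[CH2:7]/[CH:6]=[CH:10]\[CH:3]=[CH:5]/[CH:1]=[CH2:2]>>NC(=O)/[CH:7]=[CH:6]/[CH:10]=[CH:3]\[CH:5]=[CH:1]/[CH3:2]`

`FC(F)(F)[CH2:7]/[CH:6]=[CH:10]\[CH:3]=[CH:5]/[CH:1]=[CH2:2]>>FC(F)(F)/[CH:7]=[CH:6]/[CH:10]=[CH:3]\[CH:5]=[CH:1]/[CH3:2]`

Taken from left to right as drawn, the one reaction is a [1,7]-sigmatropic hydrogen shift and so is the other.

The carbamoyl member and the trifluoromethyl member share one skeleton: an open chain of seven carbons, running C7, C6, C10, C3, C5, C1, C2, with one molecule on the left-hand side and one on the right. On the left of each reaction, C7 is a saturated carbon holding H7, and the chain ends at C2 in a methylene end. On the right, the former H7 sits on C2, and that end of the chain is a methyl group. Reading across the arrow, H7-C2 forms and H7-C7 breaks. C7-C6, C10-C3 and C5-C1 each rise to a double bond, while C6-C10, C3-C5 and C1-C2 each drop to a single bond. The one change between the members is the group on C7: a carbamoyl group in the carbamoyl member, a trifluoromethyl group in the trifluoromethyl member. On both sides of both reactions that group is bonded directly to C7, an atom whose bonds change. On the left it shares C7 with H7; on the right it stands on the new C7-C6 double bond. C2 lies at the opposite end of the chain from the group.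

Only the kind of energy changes; level and medium stay B3LYP-D3(BJ)/def2-SVP and the gas phase; which member has the lower, that is the more negative, reaction energy is said only for differences above 1.0 kcal/mol; neither kind of energy has structures of its own: structures and harmonic frequencies are those of B3LYP-D3(BJ)/def2-SVP; one definition serves both members: right-hand side less left-hand side, taken between the reactant and the product, each at its lowest located minimum; in the free energies the temperature is 298.15 K and each molecule is an ideal gas at 1 atm.

In electronic energy the reaction energy of the carbamoyl member is -5.1 kcal/mol and that of the trifluoromethyl member -1.2 kcal/mol; the difference comes to 3.9 kcal/mol, and the lower value belongs to the carbamoyl member.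

In free energy the carbamoyl member shows a reaction energy of -5.3 kcal/mol, the trifluoromethyl member one of -1.4 kcal/mol; the two differ by 3.9 kcal/mol, with the carbamoyl member the lower.

The difference, the trifluoromethyl member's reaction energy less the carbamoyl member's, is what a formal exchange would cost or give: the trifluoromethyl member's reaction forwards together with the carbamoyl member's backwards.

The carbamoyl member's reaction energy shifts by -0.2 kcal/mol between electronic energy and free energy; the trifluoromethyl member's shifts by -0.2 kcal/mol; the difference is +3.9 kcal/mol both times: unchanged to the tenth.

From 63 reactions of this class 140 pairs were formed and counted: a reaction energy shifts by 0.3 kcal/mol in the median, a difference by 0.5 kcal/mol (sizes only); eight in ten differences change by 0.8 kcal/mol at most; for the 90 pairs that can be ranked in electronic energy, the ranking in free energy is the same in 80, reversed in none and too close to call in 10; this pair is part of that count.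

Given a further pair from this class, take the difference as it stands in electronic energy and use that value in free energy: eight pairs out of ten stay within 0.8 kcal/mol; the lower member stays the lower in 80 of 90 pairs that can be ranked; single reaction energies are shifted no more than differences in this class: 0.3 kcal/mol against 0.5 kcal/mol in the median; the accuracy of the harmonic treatment is not what these counts test.

The rule holds exactly here: the difference is the same to the tenth at both settings; the carbamoyl member stays the lower member, in electronic energy and in free energy.

How often such an estimate holds was counted on some computed cases of the class; for further cases it may hold less often.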